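`CC(=O)N(C)[C@@H:6](C)[C:7](=O)[CH:9]=[N+:5]=[N-:8]`

Which bonds are new and which are gone in this step, between which labelled atoms, and what sits at its reacting atoms? C6 carries a hydrogen, a methyl group and an amide nitrogen, and that nitrogen bears a methyl group and an acetyl group. C7 is a carbonyl carbon bonded to C6 and C9. C9 carries a hydrogen and the diazo group made up of N5 and N8, with a positive formal charge on N5 and a negative one on N8. The step as drawn is `CC(=O)N(C)[C@@H:6](C)[C:7](=O)[CH:9]=[N+:5]=[N-:8]>>CC(=O)N(C)[C@@H:6](C)[CH:9]=[C:7]=O.[N:5]#[N:8]`. As drawn, from left to right, this step is a Wolff rearrangement.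

The reactant side is one molecule, the diazo ketone `CC(=O)N(C)[C@@H:6](C)[C:7](=O)[CH:9]=[N+:5]=[N-:8]`. The product side is two molecules, the ketene `CC(=O)N(C)[C@@H:6](C)[CH:9]=[C:7]=O` and dinitrogen `[N:5]#[N:8]`. C6-C9 is the new carbon-carbon bond, and C6-C7 breaks, so C6 passes from C7 to C9. C9-N5 breaks as well, and N5 and N8 leave as dinitrogen. C7-C9 rises to a double bond, which gives C7 a double bond to C9 and a double bond to its oxygen. C9 then carries C6, its hydrogen and C7. N5-N8 is drawn double in the reactant and triple in dinitrogen, where N5 and N8 bear no formal charge.

One set of geometries, optimised at B3LYP-D3(BJ)/def2-SVP, serves both levels; a reaction energy is the difference between the separate, relaxed molecules of the two sides; electronic energies in the gas phase are used throughout. At B3LYP/def2-SVP this step's reaction energy is -23.4 kcal/mol; at B3LYP-D3(BJ)/def2-SVP it is -19.9 kcal/mol, a shift of +3.5 kcal/mol. In this class, with 110 steps counted, the median shift is +3.0 kcal/mol and eight of ten fall between +2.1 kcal/mol and +3.8 kcal/mol; this step is among those counted and lies inside that span. Given a further step of the class, the estimate of the reaction energy at B3LYP-D3(BJ)/def2-SVP is the value at B3LYP/def2-SVP plus 3.0 kcal/mol; 0.9 kcal/mol is the margin, that span's farthest reach from its median; the margin tells how well the one level can stand in for the other in this class, not how accurate either is. Worked on this step, -23.4 kcal/mol plus 3.0 kcal/mol makes -20.4 kcal/mol, where B3LYP-D3(BJ)/def2-SVP gives -19.9 kcal/mol, a gap of 0.5 kcal/mol, inside the margin. On the same geometries the more reliable ωB97M-V/def2-TZVP gives this step a reaction energy of -31.9 kcal/mol.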